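At the reactant end of the path every bond stands as drawn on the left of the scheme, in the diazo compound `CCC(=[N+]=[N-])C(=O)OC` and the alkyne `C#CCl`. With the reacting atoms labelled, the step is drawn as `CC[C:6](C(=O)OC)=[N+:8]=[N-:3].Cl[C:7]#[CH:9]>>CC[C@:6]1(C(=O)OC)[N:8]=[N:3][C:7](Cl)=[CH:9]1`. The step drawn here, read from left to right, is a 1,3-dipolar cycloaddition of a diazo compound to an alkyne.

In the diazo compound, C6 carries an ethyl group and a methyl ester group and is joined by a double bond to N8, which is joined in turn to the terminal atom N3; N8 bears the formal positive charge and N3 the formal negative one. In the alkyne, C7 carries the chlorine and C9 the hydrogen, and a triple bond joins the two. On the right of the scheme, C6, N8, N3, C7 and C9 lie in one five-membered ring. Two bonds form to close it: C6-C9 and N3-C7. As drawn, the carbon that carries the ester group ends up bonded to the carbon that carries the hydrogen, and the terminal nitrogen to the carbon that carries the chlorine. C6-N8 drops to a single bond, and C9-C7, a triple bond on the left, is a double bond on the right. C6 ends with four different groups, and the product is drawn with one configuration at it.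

The drawing leaves open how the energy and the distances run along the path; for that the account turns to the calculation. Throughout, the level is B3LYP-D3(BJ)/def2-SVP in the gas phase and the energies are given in electronic energy, unless something else is named; a barrier is counted from the complex of the two partners. By bond order is meant the Wiberg bond order in the IAO basis. For the pairs C6 with C9 and N3 with C7, the point at 1% of the stretch of the path in which the bonds change has an electronic energy at B3LYP-D3(BJ)/def2-SVP in the gas phase of 11.9 kcal/mol above the complex of the two partners, with 2.57 Å for C6-C9 (bond order 0.06), 2.63 Å for N3-C7 (0.05).

Where does the transition state lie? The transition state comes at 31% of the stretch of the path in which the bonds change. At C6-C9 and N3-C7, the point at 31% of the stretch of the path in which the bonds change has an electronic energy at B3LYP-D3(BJ)/def2-SVP in the gas phase of 20.2 kcal/mol above the complex of the two partners, with 2.25 Å for C6-C9 (bond order 0.28), 2.29 Å for N3-C7 (0.25). In this structure the reacting atoms form a ring of five atoms, and the carbonyl group on C6 is s-trans, with its oxygen on the side of its bond to C6 away from the double bond C6-N8.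

How high is the climb to this point? The calculation arrives at a barrier of 20.2 kcal/mol at B3LYP-D3(BJ)/def2-SVP in the gas phase, in electronic energy, above the complex of the two partners. Beside it stands a barrier of 21.5 kcal/mol at ωB97M-V/def2-TZVP//B3LYP-D3(BJ)/def2-SVP in the gas phase, in electronic energy, above the complex of the two partners.

How far have the two forming bonds come at this point? Early or late is judged here by the bond orders: on average the two forming bonds have come 26% of their way at the transition state (early under 40%, late over 60%), which makes it early; the place on the way, in per cent of the stretch, is a second measure. The path has a single stage.

The path goes on beyond the point at 31% of the stretch of the path in which the bonds change: the energy there is still 64.0 kcal/mol above the minimum at the product end of the path. The step comes out with a reaction energy of -43.8 kcal/mol at B3LYP-D3(BJ)/def2-SVP in the gas phase, in electronic energy, between the minima at the two ends of the path.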